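What happens between the two molecules of `COC(=O)[C:8]#[N+:5][N-:2]C.c1coc([C:6]#[N:9])n1>>COC(=O)[c:8]1[n:5][n:2](C)[c:6](-c2ncco2)[n:9]1`, atom by atom?

Two bonds have to be made, C8-N9 and N2-C6. The step drawn here, read from left to right, is a 1,3-dipolar cycloaddition of a nitrile imine to a nitrile.

On the left stand two separate molecules. In the nitrile imine `C[N-:2][N+:5]#[C:8]C(=O)OC`, an open chain, C8 is joined by a triple bond to N5, and N5 is joined by a single bond to N2. The drawing places a formal positive charge on N5 and a formal negative charge on N2. C8 carries a methyl ester group through its carbonyl carbon, and N2 carries a methyl group. The nitrile `[N:9]#[C:6]c1ncco1` is an oxazole with a cyano group: C6 is the carbon of that group, bound by a triple bond to N9 and attached to the ring carbon that lies between the ring oxygen and the ring nitrogen.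

On the right stands one molecule, `COC(=O)[c:8]1[n:9][c:6](-c2ncco2)[n:2](C)[n:5]1`, a triazole with the oxazole still attached at C6. Its ring of five atoms runs C8, N5, N2, C6, N9 and back to C8. No drawn bond breaks outright. Written with alternating bonds, the ring shows that C8-N5 drops to a double bond and that N9-C6 drops to a double bond. In this ring, N5 and N9 stand bare of substituents, and the drawn product is neutral.

A reaction energy is the difference between the separate, relaxed molecules of the two sides; both levels are run on one set of geometries, from B3LYP-D3(BJ)/def2-SVP; electronic energies in the gas phase are used throughout. This step's reaction energy reads -83.3 kcal/mol at B3LYP/def2-SVP and -89.1 kcal/mol at B3LYP-D3(BJ)/def2-SVP; the shift is -5.8 kcal/mol. Over 63 counted steps of this class, the shift has its median at -6.2 kcal/mol; -7.2 kcal/mol to -4.5 kcal/mol holds eight of ten; among those counted, this step lies inside that span. For a further step of this class, take 6.2 kcal/mol off its reaction energy at B3LYP/def2-SVP to estimate the one at B3LYP-D3(BJ)/def2-SVP, allowing 1.7 kcal/mol (how far the span above reaches from its median); that margin is on the change of level alone. On this step: -83.3 kcal/mol less 6.2 kcal/mol gives -89.5 kcal/mol, where B3LYP-D3(BJ)/def2-SVP gives -89.1 kcal/mol; 0.4 kcal/mol apart, inside the margin.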